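`CC(=O)N(C)[C:8]1=[C:2](C)[CH2:7]C[CH2:4]1`

A: Start with what sits on the ring. C8 carries a nitrogen that bears a methyl group and an acetyl group. C2 carries a methyl group, and C8 and C2 share the ring double bond. C4 is the ring carbon joined to C8, C7 is the ring carbon joined to C2, and one methylene carbon links C4 and C7 to close the five-membered ring.

B: And the hydrogens that react?

A: H4 sits on C4 and H7 sits on C7. The step as drawn is `CC(=O)N(C)[C:8]1=[C:2](C)[CH2:7]C[CH2:4]1>>CC(=O)N(C)[C:8]1=[CH:4]C[CH:7]=[C:2]1C.[H][H]`. As drawn, from left to right, this step is a loss of dihydrogen from a five-membered ring (a 1,4-elimination across the ring).

B: Which bonds change?

A: C4-H4 and H7-C7 break, and H7-H4 forms. C8-C4 rises to a double bond, C7-C2 rises to a double bond, and C2-C8 drops to a single bond.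

B: What would one expect from the structures alone?

A: The forecaster reasoned that electrons would move in a closed loop through C4, C8, C2, C7 and the two hydrogens, so one transition state should carry the step with no intermediate. It expected a single stage. The forecaster argued that two carbon-hydrogen bonds would be paid for by only one hydrogen-hydrogen bond and one new pi bond, so the step should be costly and uphill.

B: And the place of the transition state?

A: The forecaster concluded that an uphill step should have a late transition state, with both carbon-hydrogen bonds stretched and the hydrogen-hydrogen bond largely formed.

B: Would the two departing hydrogens behave alike?

A: The forecaster thought the nitrogen lone pair would help the new C8-C4 double bond. It expected C4-H4 to lengthen ahead of H7-C7.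

B: Which conventions do the numbers come with?

A: Here the level is B3LYP-D3(BJ)/def2-SVP in the gas phase, energies are told in electronic energy and a barrier is measured from the minimum at the reactant end of the path, save where something else is named. The charges are IAO charges and the bond orders are of Wiberg's kind, in the IAO basis.

B: Start with H7 and H4, then.

A: With H7 and H4 in view, once 25% of the stretch of the path in which the bonds change lies behind, the electronic energy at B3LYP-D3(BJ)/def2-SVP in the gas phase has come to 54.3 kcal/mol above the minimum at the reactant end of the path; H7-H4 measures 1.23 Å (bond order 0.21), H7-C7 measures 1.40 Å (0.67), C4-H4 measures 1.41 Å (0.66).

B: Where does the transition state lie?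

A: The transition state lies at 41% of the stretch of the path in which the bonds change. The blind forecast that the transition state would be late does not hold: the three forming and breaking bonds have made 55% of their change in bond order at the transition state, on average: by that measure (under 40% early, over 60% late) it is central; where it lies on the way, in per cent of the stretch, is another measure.

B: Do H7-C7 and C4-H4 change one after the other?

A: The blind forecast that C4-H4 would change before H7-C7 along the path does not hold: along the path H7-C7 and C4-H4 change together. H7-C7 and C4-H4 are about equally far along at the transition state.

B: How many stages does the path have?

A: The blind forecast that the path would run in one stage holds: the path has a single stage.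

B: How high is the climb to that transition state?

A: The calculation gives a 65.6 kcal/mol barrier at ωB97M-V/def2-TZVP//B3LYP-D3(BJ)/def2-SVP in the gas phase, in electronic energy, above the minimum at the reactant end of the path. Beside it stands a 61.8 kcal/mol barrier at B3LYP-D3(BJ)/def2-SVP in the gas phase, in electronic energy, above the minimum at the reactant end of the path. The blind forecast of 58.0 kcal/mol for the barrier in electronic energy above the minimum at the reactant end of the path at B3LYP-D3(BJ)/def2-SVP in the gas phase was 3.8 kcal/mol too low.

B: What do C7 and C4 look like beyond the transition state?

A: Concerning H7-H4, once 93% of the stretch of the path in which the bonds change lies behind, the electronic energy at B3LYP-D3(BJ)/def2-SVP in the gas phase has come to 45.8 kcal/mol above the minimum at the reactant end of the path; H7-H4 measures 0.77 Å (bond order 0.91), H7-C7 measures 2.10 Å (0.05), C4-H4 measures 2.11 Å (0.05). The path goes on beyond the point at 93% of that stretch: the energy there is still 13.5 kcal/mol above the minimum at the product end of the path. The step has a reaction energy of 32.3 kcal/mol at B3LYP-D3(BJ)/def2-SVP in the gas phase, in electronic energy, between the minima at the two ends of the path.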